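How high is the barrier of the step `COC(=O)[CH:4]=[N+:9]=[N-:2].C[CH:6]=[S:1]>>COC(=O)[C@@H:4]1[N:9]=[N:2][C@H:6](C)[S:1]1`, and how far is it corrected?

The ring of atoms in which the bonds change is C4, N9, N2, C6 and S1, five atoms at the saddle point. As drawn, from left to right, this step is a 1,3-dipolar cycloaddition of a diazo compound to a thiocarbonyl group. The diazo compound `COC(=O)[CH:4]=[N+:9]=[N-:2]` has C4 bearing one hydrogen and a methyl ester group, with a double bond from C4 to N9 and a double bond from N9 to N2; N9 carries the formal positive charge and N2 the formal negative charge. The thiocarbonyl compound `C[CH:6]=[S:1]` has a double bond from C6 to S1, and C6 bears one hydrogen and a methyl group. Two bonds form: C4-S1 joins the diazo carbon to sulfur, and N2-C6 joins the terminal nitrogen to the thiocarbonyl carbon. C4-N9 drops to a single bond, and S1-C6 drops to a single bond. The product `COC(=O)[C@@H:4]1[N:9]=[N:2][C@H:6](C)[S:1]1` carries no formal charges; its new ring holds a double bond between N9 and N2, and C4 and C6 are now stereocentres, each bonded to S1.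

In this class two molecules meet at the saddle point; its barriers here are measured from the separated molecules, at B3LYP-D3(BJ)/def2-SVP, gas phase, on that level's own geometries and harmonic frequencies. At absolute zero the vibrations still hold energy, the zero-point energy; its change up to the saddle point corrects the electronic barrier. This step's barrier goes from 3.8 kcal/mol in electronic energy to 5.4 kcal/mol with zero-point energy: by +1.6 kcal/mol. 44 of this class's steps give a median correction of +1.4 kcal/mol; their middle four fifths span +1.0 kcal/mol to +1.8 kcal/mol; the step told here lies inside that range. To estimate a further step of this class, add 1.4 kcal/mol to its electronic barrier and expect to be within 0.4 kcal/mol, as for at least four in five counted steps. This step's own sum, 5.2 kcal/mol, misses the computed 5.4 kcal/mol by 0.2 kcal/mol: inside the margin.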